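In `c1ccc(CC[C:1]#[CH:9])cc1`, C9 is a terminal alkyne carbon bearing one hydrogen, and C1 bears a chain of two methylene groups that ends in a phenyl ring. A triple bond joins C1 and C9. In `Cl[B:5](Cl)[Cl:2]`, boron trichloride, B5 bears three chlorine atoms, one of them labelled Cl2. The step as drawn is `c1ccc(CC[C:1]#[CH:9])cc1.Cl[B:5](Cl)[Cl:2]>>Cl[B:5](Cl)/[CH:9]=[C:1](/CCc1ccccc1)[Cl:2]`. As drawn, from left to right, this step is a haloboration of an alkyne, boron and the halogen adding to one side over four centres. Boron attaches to the terminal carbon: the bond C9-B5 forms. Chlorine attaches to the internal carbon, the one that bears the chain: the bond B5-Cl2 breaks and the bond C1-Cl2 forms. C9-C1 drops to a double bond. In the product, `Cl[B:5](Cl)/[CH:9]=[C:1](/CCc1ccccc1)[Cl:2]`, C9 now bears one hydrogen and the dichloroboryl group, C1 bears Cl2 and the chain, and B5 bears C9 and two chlorine atoms. As drawn, B5 and Cl2 stand cis across the new double bond. Both barriers are electronic energies in the gas phase, counted from the separated molecules, on geometries from B3LYP-D3(BJ)/def2-SVP. This step's barrier is 11.7 kcal/mol at M06-2X/def2-TZVP and 8.6 kcal/mol at ωB97M-V/def2-TZVP: it moves by -3.1 kcal/mol. The class's own record, 87 steps computed alike: a median move of -2.5 kcal/mol, eight of ten from -3.2 kcal/mol to -1.9 kcal/mol: this step lies inside that span. What carries over to a next step computed alike is the barrier at M06-2X/def2-TZVP plus the class's median, with an allowance of 0.7 kcal/mol, as an estimate of the barrier at ωB97M-V/def2-TZVP: of the steps counted, eight of ten or more bear that out. This step's own barriers, 11.7 kcal/mol at M06-2X/def2-TZVP and 8.6 kcal/mol at ωB97M-V/def2-TZVP, differ by 3.1 kcal/mol; the class's median added gives a sum of 9.2 kcal/mol, 0.6 kcal/mol away: within the allowance. This step is itself among the 87 steps counted.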